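`O=C[C:7]([CH:2]=[CH2:1])=[CH2:5].C1CC1[CH:9]=[O:6]>>O=C[C:7]1=[CH:2][CH2:1][O:6][C@@H:9](C2CC2)[CH2:5]1`

`C[C:7]([CH:2]=[CH2:1])=[CH2:5].C1CC1[CH:9]=[O:6]>>C[C:7]1=[CH:2][CH2:1][O:6][C@H:9](C2CC2)[CH2:5]1`

The pair shown is made of two reactions of a single class: from left to right as drawn, a hetero-Diels-Alder reaction of a diene with a heterodienophile each time.

Common to the formyl member and the methyl member is the second molecule on the left-hand side, `[O:6]=[CH:9]C1CC1`, in which a cyclopropyl ring is attached to C9 and C9-O6 is a double bond. The other molecule on the left-hand side of each member is a diene with double bonds C2-C1 and C5-C7, linked through the single bond C7-C2. The right-hand side of each member is one molecule, built around a six-membered ring of C7, C2, C1, O6, C9 and C5. That ring holds two new bonds, C5-C9 and C1-O6. C9-O6 drops to a single bond, as do C5-C7 and C2-C1, while C7-C2 rises to a double bond. The one group that is changed stands on C7: a formyl group in the formyl member, a methyl group in the methyl member. On both sides it sits directly on an atom whose bonds change: C7 belongs to C5-C7 and C7-C2. On the right-hand side it is attached to the ring from outside; C5 and C2 lie one bond from C7, C9 and C1 two bonds, and O6 three bonds.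

Two reaction energies within 1.0 kcal/mol of each other are too close to call; otherwise the more negative one is named as the lower; the structures of reactants and products were optimised once, in the gas phase, and both media use them; what is compared throughout is the electronic reaction energy at B3LYP-D3(BJ)/def2-SVP; one definition serves both members: right-hand side less left-hand side, taken between the separate, relaxed molecules of the two sides.

Taken in the gas phase, the reaction energy is -27.2 kcal/mol in the formyl member's case and -24.7 kcal/mol in the methyl member's, so that the formyl member lies 2.5 kcal/mol lower.

The formyl member's reaction energy in a conductor-like polarizable continuum model of toluene amounts to -26.5 kcal/mol, the methyl member's to -23.0 kcal/mol: a difference of 3.5 kcal/mol, and the formyl member lies lower.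

The difference, the methyl member's reaction energy less the formyl member's, is itself a reaction energy: that of a formal exchange, the methyl member's reaction run forwards and the formyl member's run backwards.

The step from the gas phase to the conductor-like model of toluene changes the reaction energy of the formyl member by +0.7 kcal/mol and that of the methyl member by +1.7 kcal/mol; the difference was +2.5 kcal/mol and becomes +3.5 kcal/mol: a change of 1.0 kcal/mol.

In this class, where 479 pairs of 470 reactions are counted, by size, reaction energies shift by 1.1 kcal/mol in the median and differences change by 0.3 kcal/mol; eight in ten differences change by no more than 0.7 kcal/mol; ranking is possible in the gas phase for 337 pairs: in the conductor-like model of toluene the ranking comes out the same in 324, opposite in none, too close to call in 13; that count includes this pair.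

In the case of one more pair from this class, take the difference in the conductor-like model of toluene to be its value in the gas phase: within 0.7 kcal/mol of that value eight times out of ten; in 324 of the 337 ranked pairs the lower member stays the same; single reaction energies are shifted at least twice as much, 1.1 kcal/mol against 0.3 kcal/mol in the median; the accuracy of the continuum model is not what these counts test.

This pair: a change of 1.0 kcal/mol in the difference, outside the 0.7 kcal/mol that covers eight pairs in ten; in the gas phase as in the conductor-like model of toluene, the lower reaction energy belongs to the formyl member.

How often such an estimate holds was counted on some computed cases of the class; for further cases it may hold less often.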